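Read the drawing first: `C/[N+:3]([CH2-:1])=[CH:7]\[C:6](C)=O.C[C:8]#[C:2]c1ccoc1>>C[N:3]1[CH2:1][C:2](c2ccoc2)=[C:8](C)[C@H:7]1[C:6](C)=O`. That is the acetyl member. The azomethine ylide `C/[N+:3]([CH2-:1])=[CH:7]\[C:6](C)=O` has a methylene end at C1, a methyl group on N3, and at C7 one hydrogen plus the acetyl group, attached through its carbonyl carbon C6. The alkyne `C[C:8]#[C:2]c1ccoc1` carries a methyl group on C8 and a furan ring on C2. Two bonds form, C7-C8 and C1-C2, and the product `C[C:6](=O)[C@@H:7]1[C:8](C)=[C:2](c2ccoc2)[CH2:1][N:3]1C` is a five-membered ring holding N3. The vinyl member changes one thing: `C=C/[CH:7]=[N+:3](\C)[CH2-:1]` has a vinyl group on C7 where the acetyl group stood, and the alkyne stays the same. The changed group sits directly on C7, an atom that gains a bond.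

The forecaster reasoned that the acetyl group should pull density out of the ylide and make it a poorer donor toward this alkyne. It also expected the acetyl group to stabilise the reactant, and it reasoned that more of this stabilisation would be given up as C7 pyramidalizes. The vinyl group should extend conjugation and withdraw little, so that ylide would stay a good nucleophile. The forecaster expected the vinyl member to have the lower barrier. It reasoned that the gap should stay small since both groups conjugate and the alkyne is shared.

Unless the sentence names something else, read every energy as electronic energy at ωB97M-V/def2-TZVP on geometries from B3LYP-D3(BJ)/def2-SVP in the gas phase and every barrier as measured from the separated molecules. On the order of the two barriers, the blind forecast that the vinyl member would have the lower barrier holds: the barrier in electronic energy above the separated molecules at ωB97M-V/def2-TZVP//B3LYP-D3(BJ)/def2-SVP in the gas phase for the vinyl member, 2.3 kcal/mol, is lower than that for the acetyl member, 7.0 kcal/mol. The size of the gap is the other matter: the blind forecast of 2.0 kcal/mol for the gap by which the vinyl member would lie below the other, both barriers taken in electronic energy above the separated molecules at ωB97M-V/def2-TZVP//B3LYP-D3(BJ)/def2-SVP in the gas phase, came out 2.7 kcal/mol too small. Going from the acetyl group to the vinyl group on C7, the barrier in electronic energy above the separated molecules at ωB97M-V/def2-TZVP//B3LYP-D3(BJ)/def2-SVP in the gas phase of the vinyl member lies 4.7 kcal/mol below that of the acetyl member.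

Now the transition states. By bond order is meant the Wiberg bond order in the IAO basis, at B3LYP-D3(BJ)/def2-SVP. The acetyl member's transition state has the s-cis shape, and in the vinyl member the reacting atoms form a ring of five atoms. Which bonds to ask about? C7-C8 forms at the carbon that carries the changed group, and C1-C2 forms at the methylene end. At the transition state of the acetyl member, C1-C2 and C7-C8 are about equally far along, and C1-C2 and C7-C8 are about equally far along at the transition state of the vinyl member. Position on the path next: the transition state is early in both members. Comparing the progress of the two forming bonds across the pair, the two members are about the same in the mean share of their change in bond order that the two forming bonds have made, the share of its change in bond order that C7-C8 has made, the share of its change in bond order that C1-C2 has made and the synchronicity, all at the transition state.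

Where does the step end? Both members arrive at the five-membered ring, and the reaction energy in electronic energy between the separate, relaxed molecules of the two sides at ωB97M-V/def2-TZVP//B3LYP-D3(BJ)/def2-SVP in the gas phase for the acetyl member, -74.3 kcal/mol, is higher than that for the vinyl member, -82.2 kcal/mol.

For a second pair of barriers, the barrier in electronic energy above the separated molecules at B3LYP-D3(BJ)/def2-SVP in the gas phase for the acetyl member, 4.3 kcal/mol, is higher than that for the vinyl member, 0.5 kcal/mol.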